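`C/[N:8]=[C:1](\C)[O:6][c:7]1ccc(C(F)F)cc1`

C7-N8 forms and C7-O6 breaks, and the reaction that calls for these two bonds is `C/[N:8]=[C:1](\C)[O:6][c:7]1ccc(C(F)F)cc1>>C[N:8]([C:1](C)=[O:6])[c:7]1ccc(C(F)F)cc1`. As drawn, from left to right, this step is a Chapman rearrangement.

The starting material, `C/[N:8]=[C:1](\C)[O:6][c:7]1ccc(C(F)F)cc1`, is an aryl imidate. The carbon C1 carries a methyl group, a single bond to O6 and a double bond to N8. N8 has one other neighbour, a methyl group. O6 links C1 to C7, and C7 is a carbon of a benzene ring. On that ring, the position opposite C7 holds a difluoromethyl group, and the remaining ring positions carry hydrogen. Read along the molecule, the atoms that matter form a chain of four: N8, C1, O6, C7. N8 and C7 stand at its two ends, with no bond between them in the starting material.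

Four bonds among these atoms are in play. C7-O6 breaks. C7-N8 forms. O6-C1 rises to a double bond. C1-N8 drops to a single bond. Reactant and product are isomers: no atom enters or leaves. The methyl group on C1, the methyl group on N8, the difluoromethyl group and the rest of the benzene ring keep their connections on both sides of the arrow.

The product, `C[C:1](=[O:6])[N:8](C)[c:7]1ccc(C(F)F)cc1`, is a tertiary amide. N8 now bears three carbons: its methyl group, C1 and the ring carbon C7. O6 is now a carbonyl oxygen and bears C1 alone.

B3LYP-D3(BJ)/def2-SVP, gas phase, for energies, geometries and harmonic frequencies alike; in this class one molecule passes through the saddle point, and both barriers count from the reactant at its lowest located minimum. Vibrations keep half a quantum each even at absolute zero: the zero-point energy; its change on the way to the saddle point goes into the barrier. 38.7 kcal/mol in electronic energy, 37.2 kcal/mol with zero-point energy: a correction of -1.5 kcal/mol. 127 reactions counted for the class: a median correction of -1.7 kcal/mol, four in five between -1.9 kcal/mol and -1.4 kcal/mol. What to try on a further reaction of the class: take off 1.7 kcal/mol, allow a margin of 0.3 kcal/mol; at least four cases in five stayed inside that. What the median correction gives here, 37.0 kcal/mol, misses the computed 37.2 kcal/mol by 0.2 kcal/mol: inside the margin.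

How often such an estimate holds was counted on some computed cases of the class; for further cases it may hold less often.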